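`[CH:5]#[N+:4][NH-:6].C/[CH:2]=[CH:1]\C#N`

Let us start at the board with the bonds. Two new bonds have to be made: C5-C2 forms, and N6-C1 forms. Nothing is marked as breaking outright. We draw the two molecules side by side: `[CH:5]#[N+:4][NH-:6]`, a chain of three heavy atoms with a formal positive charge on N4 and a formal negative charge on N6, and the alkene `C/[CH:2]=[CH:1]\C#N`, where C2 carries the methyl group and C1 carries the cyano group. The carbon end of the chain, C5, goes to the methyl-bearing carbon; the nitrogen end, N6, goes to the cyano-bearing carbon. In the drawing C2-C1 drops to a single bond, and C5-N4 drops from a triple to a double bond. What comes out is `C[C@H:2]1[CH:5]=[N:4][NH:6][C@H:1]1C#N`, a ring of five atoms as drawn, with no formal charges left and with the methyl and cyano groups on neighbouring ring carbons.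

At the saddle point the reacting atoms C5, N4, N6, C1 and C2 form a ring of five atoms. We found that saddle point, and the minima on both sides of it, at B3LYP-D3(BJ)/def2-SVP in the gas phase. All other levels on our board are single points on those same structures.

So what do we want to know? How high is the barrier at the level of the geometries? What does each of the other levels give for the same saddle point? And by how much does each of them differ from the starting number?

Before we write any energy we fix our convention: unless something else is named, an energy here is an electronic energy at B3LYP-D3(BJ)/def2-SVP in the gas phase, and a barrier is counted from the separated molecules.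

Now the barriers, all in one line across the board: the barrier in electronic energy above the separated molecules in the gas phase, always with the saddle point and the minima on both sides as optimised at B3LYP-D3(BJ)/def2-SVP, comes to 2.6 kcal/mol at B3LYP-D3(BJ)/def2-SVP, 1.5 kcal/mol at B3LYP-D3(BJ)/6-31G(d), 1.7 kcal/mol at PBE0-D3(BJ)/def2-SVP, 3.7 kcal/mol at PBE0-D3(BJ)/def2-TZVP and 7.8 kcal/mol at ωB97X-D/def2-TZVP.

Next the reaction energies, in the same order. For the level of the geometries we write down a reaction energy in electronic energy between the separate, relaxed molecules of the two sides at B3LYP-D3(BJ)/def2-SVP in the gas phase that comes to -56.2 kcal/mol. With the other small basis set the calculation has a reaction energy in electronic energy between the separate, relaxed molecules of the two sides at B3LYP-D3(BJ)/6-31G(d)//B3LYP-D3(BJ)/def2-SVP in the gas phase that comes to -57.9 kcal/mol. Then we turn to the second family of levels and note a reaction energy in electronic energy between the separate, relaxed molecules of the two sides at PBE0-D3(BJ)/def2-SVP//B3LYP-D3(BJ)/def2-SVP in the gas phase that comes to -65.2 kcal/mol. Its partner entry is a reaction energy in electronic energy between the separate, relaxed molecules of the two sides at PBE0-D3(BJ)/def2-TZVP//B3LYP-D3(BJ)/def2-SVP in the gas phase that comes to -61.1 kcal/mol. The remaining entry in this column is a reaction energy in electronic energy between the separate, relaxed molecules of the two sides at ωB97X-D/def2-TZVP//B3LYP-D3(BJ)/def2-SVP in the gas phase that comes to -59.7 kcal/mol.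

Only now do we take the differences in the barrier, level by level, in the order of the board. To begin, set against B3LYP-D3(BJ)/def2-SVP, B3LYP-D3(BJ)/6-31G(d)//B3LYP-D3(BJ)/def2-SVP lowers the barrier, counted from the separated molecules, by 1.1 kcal/mol, both in electronic energy in the gas phase. Moving along, set against B3LYP-D3(BJ)/def2-SVP, PBE0-D3(BJ)/def2-SVP//B3LYP-D3(BJ)/def2-SVP moves the barrier, counted from the separated molecules, by 0.9 kcal/mol, which counts as about the same, both in electronic energy in the gas phase. For the next entry, set against B3LYP-D3(BJ)/def2-SVP, PBE0-D3(BJ)/def2-TZVP//B3LYP-D3(BJ)/def2-SVP raises the barrier, counted from the separated molecules, by 1.1 kcal/mol, both in electronic energy in the gas phase. And at the end of the row, set against B3LYP-D3(BJ)/def2-SVP, ωB97X-D/def2-TZVP//B3LYP-D3(BJ)/def2-SVP raises the barrier, counted from the separated molecules, by 5.3 kcal/mol, both in electronic energy in the gas phase.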